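Chloro member: `CC[B:1](CC)[CH2:4]/[CH:3]=[CH:7]/Cl>>CC[B:1](CC)[C@H:7](Cl)[CH:3]=[CH2:4]`

Fluoro member: `CC[B:1](CC)[CH2:4]/[CH:3]=[CH:7]/F>>CC[B:1](CC)[C@@H:7](F)[CH:3]=[CH2:4]`

As drawn, from left to right, either reaction is a 1,3-borotropic shift of an allylboron compound.

One swap separates the two structures: the chloro member has chlorine on C7, and the fluoro member has fluorine there. The rest of the drawing is shared. Each reactant has a boron atom, B1, carrying two ethyl groups and a three-carbon chain, attached through the methylene carbon C4. C4 is bonded to C3, and C3 is double-bonded to C7, the alkene end that holds the halogen. In both reactions the B1-C7 bond forms and the B1-C4 bond breaks. C3-C7 drops to a single bond, and C4-C3 rises to a double bond. So the changed group sits directly on an atom that takes on a new bond to boron. Each product has B1 on C7, and C7 also holds the halogen, one hydrogen and a vinyl group made of C3 and a terminal C4. The ethyl groups stay on B1.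

A barrier means, for both members, the height above the reactant at its lowest located minimum; both levels use one set of geometries, optimised at B3LYP-D3(BJ)/def2-SVP; every barrier below is an electronic energy in the gas phase; at 1.0 kcal/mol or less a gap counts as too close to call.

At B3LYP/def2-SVP the calculation gives 18.2 kcal/mol for the chloro member and 18.5 kcal/mol for the fluoro member: 0.3 kcal/mol apart, and so too close to call.

At B3LYP-D3(BJ)/def2-SVP the barrier is 15.1 kcal/mol for the chloro member and 16.5 kcal/mol for the fluoro member: the two lie 1.4 kcal/mol apart, and the chloro member has the lower barrier.

The change from B3LYP/def2-SVP to B3LYP-D3(BJ)/def2-SVP moves the chloro member's barrier by -3.1 kcal/mol and the fluoro member's by -2.0 kcal/mol; taken as the fluoro member's barrier less the chloro member's, the gap is +0.3 kcal/mol at B3LYP/def2-SVP and +1.4 kcal/mol at B3LYP-D3(BJ)/def2-SVP, a move of 1.1 kcal/mol.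

Across 130 counted pairs of 95 reactions in this class, a single barrier moves by a median of 2.5 kcal/mol, the gap of a pair by a median of 0.6 kcal/mol, signs left aside; eight of ten gaps stay within 1.1 kcal/mol; the order that is called at B3LYP/def2-SVP, in 90 pairs, stands at B3LYP-D3(BJ)/def2-SVP in 83, is turned round in none and is too close to call in 7; this pair is one of those counted.

With a further pair of the class in view, the gap at B3LYP/def2-SVP carries over to B3LYP-D3(BJ)/def2-SVP as it is, within 1.1 kcal/mol in eight cases of ten; the barriers themselves move at least twice as far: 2.5 kcal/mol in the median against 0.6 kcal/mol; how true either level is lies outside these numbers.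

Here the gap moves by 1.1 kcal/mol, which is within the allowance of 1.1 kcal/mol; and an order that cannot be called at B3LYP/def2-SVP is called at B3LYP-D3(BJ)/def2-SVP: the lower barrier is the chloro member's.

How often such an estimate holds was counted on some computed cases of the class; for further cases it may hold less often.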